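Start at the reactant end and take nothing on trust, only what is drawn. Two molecules stand there, `C#CCB1OCCO1` and `O=CCC(F)F`, and the change asked of them is `C1CO[B:4]([CH2:3][C:2]#[CH:6])O1.FC(F)C[CH:1]=[O:8]>>FC(F)C[C@H:1]([CH:6]=[C:2]=[CH2:3])[O:8][B:4]1OCCO1`. As drawn, from left to right, this step is a propargylboration of an aldehyde, in which the far end of the triple bond takes the carbonyl carbon over a ring of six.

Check the drawing atom by atom. In the first molecule, B4 belongs to a five-membered ring with two oxygen atoms and two carbon atoms, and its one other bond runs to the methylene carbon C3. C3 is joined to C2, and C2 carries the triple bond to the terminal carbon C6. In the second molecule, C1 is the carbonyl carbon, double-bonded to O8, and it carries a two-carbon chain that ends in two fluorine atoms.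

Which bonds does the drawing demand? C6-C1 is a new bond, B4-O8 is a new bond, and C3-B4 breaks. C2-C3 rises to a double bond, O8-C1 drops to a single bond, and C6-C2, drawn triple on the left, is drawn double on the right. So the drawing has B4 on O8 and C6 on C1, and the five-membered ring stands on both sides.

A sceptic asks for distances and energies next. Unless something else is named, barriers are counted from the complex of the two partners and given in electronic energy, in the gas phase, at B3LYP-D3(BJ)/def2-SVP. The charges are IAO charges and the bond orders are of Wiberg's kind, in the IAO basis. What do B4-O8 and C3-B4 look like on the climb? The point at 24% of the stretch of the path in which the bonds change has an electronic energy at B3LYP-D3(BJ)/def2-SVP in the gas phase of 9.2 kcal/mol above the complex of the two partners, with 2.85 Å for C6-C1 (bond order 0.05), 1.84 Å for B4-O8 (0.39), 1.63 Å for C3-B4 (0.86).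

Where does the transition state lie? The transition state is reached at 56% of the stretch of the path in which the bonds change. And by bond order, is it early or late? At the transition state the three forming and breaking bonds stand, on average, at 39% of their change in bond order; under 40% counts as early and over 60% as late, so it is early; the per cent of the stretch measures something else, the place on the way. How high does that saddle point stand? The calculation gives a barrier that comes to 12.9 kcal/mol above the complex of the two partners, in electronic energy at B3LYP-D3(BJ)/def2-SVP in the gas phase. Beside it stands a barrier that comes to 16.0 kcal/mol above the complex of the two partners, in electronic energy at ωB97M-V/def2-TZVP//B3LYP-D3(BJ)/def2-SVP in the gas phase.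

B4 is the atom that changes partner, from C3 to O8. Does it bond to O8 before it lets go of C3? Along the path B4-O8 changes before C3-B4. Where on the stretch does each of these two bonds pass its midpoint? B4-O8 reaches half of its change at 43% of the stretch of the path in which the bonds change, and C3-B4 reaches half of its change at 70% of that stretch. And at the saddle point itself? At the transition state, B4-O8 is further along than C3-B4. The path runs in one stage.

What of the new carbon-carbon bond, C6-C1? C6-C1 reaches half of its change at 66% of the stretch of the path in which the bonds change. How do C6-C1 and C3-B4 stand at the last point to check? The point at 98% of the stretch of the path in which the bonds change has an electronic energy at B3LYP-D3(BJ)/def2-SVP in the gas phase of 17.1 kcal/mol below the complex of the two partners, with 1.54 Å for C6-C1 (bond order 0.94), 1.37 Å for B4-O8 (1.10), 2.38 Å for C3-B4 (0.11). From the point at 98% of that stretch the energy has 17.4 kcal/mol yet to fall to the minimum at the product end of the path. The whole step has a reaction energy that comes to -34.5 kcal/mol between the minima at the two ends of the path, in electronic energy at B3LYP-D3(BJ)/def2-SVP in the gas phase.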